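Begin with what stays the same: no bond forms or breaks here, every ring keeps its atoms and its substituents, and start and end are drawn alike. Here is molecule A, `c1(-c2ccc(cc2)CC(O)=O)ccc(NC(C[S:3][c:4]2oc[n:8][c:5]2-[c:6]2[c:9]([Cl:7])cc(C)c[cH:2]2)=O)c(Cl)c1`, and here is molecule B, `[cH:17]1ccc[c:15]([Cl:12])[c:10]1-[c:11]1[c:14]([S:16]CC(Nc2ccccc2F)=O)ncc[n:18]1`. Each shows the passage of two linked aromatic rings through one plane. Your job, with a drawing in front of you, is to find the axis, name the atoms beside it, and pair them across it. In molecule A, C5-C6 joins a five-membered oxazole ring to a benzene ring; in molecule B, C11-C10 joins a six-membered pyrazine ring to a benzene ring. The origin of both energies and geometries is OrbMol v2, a neural network potential. What sits beside each axis? Next to the axis of molecule A, C4 bears a sulfur substituent, N8 is bare, C9 bears a chlorine and C2 bears a hydrogen. Of the four atoms beside the axis of molecule B, C14 bears a sulfur substituent, N18 is bare, C15 bears a chlorine and C17 bears a hydrogen. Read those two lines together and you see one pattern of neighbours on two different rings. In both drawings the sulfur leads on through a methylene group and a carbonyl group to an amide nitrogen. These molecules differ in more than the groups next to the axis. Molecule A carries a methyl group on its chlorinated benzene ring and a long biphenyl tail ending in acetic acid, while molecule B ends in a fluorophenyl amide.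

Which atoms meet as the rings pass each other? In the flat form of molecule A C4 lines up with C2, and N8 with C9. Going through the plane brings C14 of molecule B past C17 and N18 past C15. Each molecule has a single located transition state here, and others may exist. Now follow molecule A along its path, watching the twist first and then the two edges. At the top the angle between the two ring planes of molecule A comes to 19°; it is about 55° at the outset and about 60° at the finish. At the top the torsion angle C4-C5-C6-C9 of molecule A comes to 162°. At the top, where C4 of molecule A meets C2, S3···H2 is down to 2.59 Å. Where N8 of molecule A passes C9, N8···Cl7 closes to 2.92 Å at the top. Next, look at the axis bond and at one angle beside it. At the top C5-C6 of molecule A comes to 1.48 Å; it is 1.47 Å at the outset and 1.47 Å at the finish. The angle N8-C5-C6 of molecule A goes from 120° at the outset to 122° at the top and to 123° at the finish.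

Read molecule B in the same order. The twist of one ring against the other of molecule B is about 75° at the outset, 1° at the top and about 80° at the finish. The torsion C14-C11-C10-C15 of molecule B measures 179° at the top. At the top, where C14 of molecule B meets C17, S16···H17 is down to 2.19 Å. On the edge where N18 of molecule B faces C15, the closest contact at the top is N18···Cl12 at 2.81 Å. Again, turn to the axis bond and its neighbouring angle. At the top C11-C10 of molecule B comes to 1.50 Å; it is 1.49 Å at the outset and 1.49 Å at the finish. The angle C14-C11-C10 of molecule B is 121° at the outset, 128° at the top and 121° at the finish. The potential was built to copy ωB97M-V with def2-TZVPD.

What does each passage cost? The measure is gas-phase electronic energy, from the starting form. The two paths give an 8.6 kcal/mol barrier for molecule A and a barrier of 14.7 kcal/mol for molecule B. Each barrier comes from one starting conformer only. Where do the two paths end? The end minus the start of molecule A is 0.5 kcal/mol, too little to call one the lower. The end of molecule B lies at 0.5 kcal/mol against the start, which counts as level. Now set the two climbs side by side. The barrier of molecule B is 6.1 kcal/mol higher than that of molecule A.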